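In `COC[C@@H]1C[N:8]([Si:1](C)(C)C)[C:7]1=[O:9]>>COC[C@@H]1C[N:8]=[C:7]1[O:9][Si:1](C)(C)C`, the bond Si1-O9 has to be made and the bond Si1-N8 has to be broken. The step drawn here, read from left to right, is a 1,3-shift of a silyl group from nitrogen to oxygen. The molecule on the left is a four-membered lactam carrying a trimethylsilyl group on its nitrogen. N8 has three single bonds: to Si1, to C7 and to a ring methylene carbon. C7 is the carbonyl carbon, doubly bonded to O9, and its remaining ring neighbour is a carbon that bears one hydrogen and a methoxymethyl group. The molecule on the right is an isomer of the first, a four-membered cyclic silyl imidate. N8-C7 rises to a double bond, and C7-O9 drops to a single bond. N8 now has just two neighbours, C7 and the ring methylene carbon. O9 also has two neighbours, C7 and Si1, and is the oxygen of a silyl ether linkage on C7. Silicon has four single bonds on each side, three of them to methyl groups and the fourth to a ring-bound heteroatom: nitrogen on the left, oxygen on the right. Neither molecule carries a formal charge. A reaction energy is the difference between the reactant and the product, each at its lowest located minimum; all energies are electronic energies in the gas phase; the geometries come from B3LYP-D3(BJ)/def2-SVP and stay the same at both levels. The reaction energy of this step is 13.8 kcal/mol at B3LYP-D3(BJ)/def2-SVP, 9.6 kcal/mol at ωB97M-V/def2-TZVP; that is a shift of -4.2 kcal/mol. Among the 198 steps counted for this class, the shift has a median of -1.7 kcal/mol, eight of ten from -2.9 kcal/mol to -1.3 kcal/mol; this step, one of those counted, lies under that span. With a further step of this class in hand, take 1.7 kcal/mol off its reaction energy at B3LYP-D3(BJ)/def2-SVP to estimate the one at ωB97M-V/def2-TZVP, give or take 1.2 kcal/mol, that span's farthest reach from its median; that margin is on the change of level alone. Worked on this step, 13.8 kcal/mol less 1.7 kcal/mol makes 12.1 kcal/mol, against 9.6 kcal/mol at ωB97M-V/def2-TZVP, a gap of 2.5 kcal/mol, outside the margin.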